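This discussion concerns a single step, drawn with labels on its reacting atoms: `N#CC[N:6]=[N+:7]=[N-:2].C[C:4]#[C:3]c1ccc(Cl)cc1>>C[c:4]1[n:2][n:7][n:6](CC#N)[c:3]1-c1ccc(Cl)cc1`. The first thing the forecaster reasoned was that the two ends of the azide would add across the alkyne and build the ring in one transition state. As drawn, from left to right, this step is a 1,3-dipolar cycloaddition of an azide to an alkyne. Partner A is `N#CC[N:6]=[N+:7]=[N-:2]`, which bears N2, N6 and N7, and partner B is `C[C:4]#[C:3]c1ccc(Cl)cc1`, which bears C3 and C4. Partner A carries a cyanomethyl group on N6, and its chain of three nitrogens ends in the unsubstituted N2. Partner B carries a methyl group on C4 and a chlorophenyl group on C3. Two bonds must form, N6-C3 and N2-C4, and the three nitrogens and two carbons make up a ring of five atoms in the product.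

The forecaster judged the two partners electronically balanced and expected orbital overlap at the transition state to stay limited. It reasoned that the cyanomethyl group on N6 would withdraw electron density and lower the orbitals of the azide, which should help the interaction with the occupied orbital of the alkyne. It thought the chlorophenyl group would extend conjugation and polarize the alkyne slightly, while the methyl group on C4 should act as a weak donor. The forecaster expected the two substituents on the alkyne to impede the azide ends on their approach, and it concluded that the barrier should stand above that of a terminal alkyne. The forecaster reasoned that the bond to the aryl-bearing carbon would be harder to make, so N6-C3 should be the longer of the two new bonds at the transition state. N2-C4 should form more readily and be the shorter one. The forecaster pictured a central transition state, with a geometry that would lie between reactants and products.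

Energies need a convention. The level is B3LYP-D3(BJ)/def2-TZVP//B3LYP-D3(BJ)/def2-SVP in the gas phase, the energies are given in electronic energy and a barrier is counted from the complex of the two partners, unless something else is named. For the height of the step in the calculation, one set of structures, the saddle point and the minima on both sides as optimised at B3LYP-D3(BJ)/def2-SVP, gives a barrier in electronic energy above the complex of the two partners in the gas phase of 21.5 kcal/mol at B3LYP-D3(BJ)/def2-SVP, 26.8 kcal/mol at M06-2X/6-311+G(d,p), 28.5 kcal/mol at M06-2X/def2-TZVP, 27.2 kcal/mol at ωB97X-D/def2-TZVP and 23.3 kcal/mol at B3LYP-D3(BJ)/def2-TZVP. The blind forecast of 24.0 kcal/mol for the barrier in electronic energy above the complex of the two partners at B3LYP-D3(BJ)/def2-TZVP//B3LYP-D3(BJ)/def2-SVP in the gas phase turned out 0.7 kcal/mol too high, which counts as a hit.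

The saddle point can also be read by what each partner pays to reach its shape. The electronic distortion energy of partner A at B3LYP-D3(BJ)/def2-SVP in the gas phase, 20.3 kcal/mol, is larger than that of partner B, 9.2 kcal/mol. Set against these costs stands an electronic interaction energy of -16.7 kcal/mol between the two distorted partners at the transition state at B3LYP-D3(BJ)/def2-SVP in the gas phase. From the saddle point the path runs on to the ring. The path has a single stage. The balance of the whole step is a -57.0 kcal/mol reaction energy in electronic energy between the minima at the two ends of the path at B3LYP-D3(BJ)/def2-TZVP//B3LYP-D3(BJ)/def2-SVP in the gas phase. Two media beyond the gas phase enter next. Going from the gas phase to the SMD (solvation model based on density) continuum model of toluene at B3LYP-D3(BJ)/def2-SVP, in electronic energy, raises the barrier, counted from the separated molecules, by 1.1 kcal/mol. Going from the gas phase to the SMD (solvation model based on density) continuum model of acetonitrile at B3LYP-D3(BJ)/def2-SVP, in electronic energy, raises the barrier, counted from the separated molecules, by 2.5 kcal/mol.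

The geometry of the saddle point comes next, one new bond at a time. The optimised structure has N6-C3 at 2.25 Å at the transition state. The forecast of 2.32 Å for N6-C3 turned out 0.07 Å too long, which counts as a hit. The bond at the methyl-bearing carbon appears with N2-C4 at 2.14 Å. The forecast of 2.20 Å for N2-C4 turned out 0.06 Å too long, which counts as a hit. The ring of the product has N6-C3 at 1.37 Å at the product end of the path and N2-C4 at 1.37 Å.

Now the look of the transition state as a whole. The bond orders are of Wiberg's kind, in the IAO basis and the charges are IAO charges, at B3LYP-D3(BJ)/def2-SVP. The two new bonds carry a bond order of 0.23 for N6-C3 at the transition state and a bond order of 0.32 for N2-C4. The bonds inherited from the partners carry a bond order of 1.42 for N6-N7, a bond order of 2.13 for N7-N2 and a bond order of 2.43 for C3-C4. Expressed as progress, N6-C3 stands at 19% of its change in bond order, and N2-C4 stands at 24% of its change in bond order. On average the two forming bonds stand at 22% of their change in bond order. The pair shows a synchronicity of 0.90 at the transition state. N2-C4 and N6-C3 are about equally far along at the transition state. The blind forecast that the transition state would be central does not hold: this is an early transition state.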